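`COC(=O)[c:7]1[n:8][n:6][n:5](C(C)C)[n:1]1`

Notes on the tetrazole, so I can find my way back in later. The reactant has a five-membered ring of one carbon and four nitrogens. Going round it: C7, N8, N6, N5, N1, then back to C7. C7 carries the ester group, joined through its carbonyl carbon, with the methoxy oxygen on that same carbon. N5 carries the isopropyl group, joined through its secondary carbon. N8, N6 and N1 carry no group. N1 sits between the two substituted ring atoms, with C7 on one side and N5 on the other. N6 and N8 are neighbours, and they link N5 to C7 the other way round the ring.

The whole step as drawn: `COC(=O)[c:7]1[n:8][n:6][n:5](C(C)C)[n:1]1>>COC(=O)[C:7]#[N+:1][N-:5]C(C)C.[N:8]#[N:6]`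

The step drawn here, read from left to right, is a loss of dinitrogen from a 2,5-disubstituted tetrazole to a nitrile imine.

Two bonds break, C7-N8 and N5-N6. So each of C7 and N5 gives up one ring neighbour: N8 from C7, N6 from N5. N1 keeps both of its neighbours. N6 and N8 leave as the pair in `N#N`, drawn with a triple bond between them. The other fragment, `COC(=O)[C:7]#[N+:1][N-:5]C(C)C`, keeps C7, N1 and N5 in a chain, with the ester group on C7 and the isopropyl group on N5. C7-N1 is drawn as a triple bond there, N1 has a plus charge and N5 a minus charge.

Two conventions for these notes. Energies are given in electronic energy at B3LYP-D3(BJ)/def2-SVP in the gas phase, unless something else is named, and a barrier is counted from the minimum at the reactant end of the path. Also, the bond orders are of Wiberg's kind, in the IAO basis.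

Now the path, from the reactant end. The path runs in two stages through a single transition state, with no minimum between them. Do C7-N8 and N5-N6 change together, or one after the other? Along the path C7-N8 lags behind N5-N6. Look at the ring bonds C7-N8 and N5-N6: 26% into the stretch of the path in which the bonds change, the electronic energy at B3LYP-D3(BJ)/def2-SVP in the gas phase stands at 26.8 kcal/mol above the minimum at the reactant end of the path; C7-N8 is 1.38 Å long (bond order 1.16), N5-N6 is 1.88 Å long (0.65).

Next, the saddle point. Where does the transition state lie? The transition state lies at 68% of the stretch of the path in which the bonds change. How high does it stand? The calculation gives a barrier in electronic energy above the minimum at the reactant end of the path at B3LYP-D3(BJ)/def2-SVP in the gas phase that comes to 41.5 kcal/mol. Beside that stands a barrier in electronic energy above the minimum at the reactant end of the path at ωB97M-V/def2-TZVP//B3LYP-D3(BJ)/def2-SVP in the gas phase that comes to 49.8 kcal/mol. How far have the two breaking bonds come there? The two breaking bonds have made 74% of their change in bond order at the transition state, on average: by that measure (under 40% early, over 60% late) it is late; where it lies on the way, in per cent of the stretch, is another measure.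

Then C7-N8 and N5-N6 again: 99% into the stretch of the path in which the bonds change, the electronic energy at B3LYP-D3(BJ)/def2-SVP in the gas phase stands at 31.7 kcal/mol above the minimum at the reactant end of the path; C7-N8 is 2.37 Å long (bond order 0.08), N5-N6 is 2.53 Å long (0.06). At 99% of that stretch the path is not yet at its end: the energy there lies 11.5 kcal/mol above the minimum at the product end of the path. The step has a reaction energy in electronic energy between the minima at the two ends of the path at B3LYP-D3(BJ)/def2-SVP in the gas phase that comes to 20.2 kcal/mol.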